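What could the forecaster see, and what not? It had the two drawn structures, the list of bonds that change, the method and the medium. It had no energy, no length and no bond order from the calculation.

What do the structures say? The reactant is `C[CH:7]([N:1]=[O:2])[CH2:4]O`. C7 bears a methyl group, the nitroso group through N1, and the hydroxymethyl carbon C4. The product is `C/[CH:7]=[N+:1](\[O-:2])[CH2:4]O`. There C4 sits on N1, which carries a formal positive charge, and O2 carries a formal negative one. Between the two pictures C7-C4 breaks and C4-N1 forms. C7-N1 rises to a double bond, and N1-O2 drops to a single bond. The migrating carbon is shared by the breaking and the forming bond, so the reacting atoms C4, C7 and N1 make a ring of three atoms at the saddle point.

How did the forecaster reason toward a barrier? The forecaster pictured C4 bridging C7 and N1 in a tight arrangement. It reasoned that the shift of a carbon group between neighbouring atoms should be costly, because the migrating carbon would have to take up a hypervalent bridging geometry. The forecaster thought that the lone pair on nitrogen and the methyl group on C7 would give some help, but that nothing strongly delocalising would be there to reduce the cost. A high barrier was therefore expected.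

What did it expect of the geometry? The forecaster argued that the bridged shape should force a roughly symmetric transition state. Both changing bonds were expected to be stretched to similar lengths, and the breaking bond was expected to be a little longer than the forming one. The forecaster concluded that the transition state would be central.

The energies are electronic energies at B3LYP-D3/TZVP in the gas phase, each side as the set optimised it: the energies and the saddle point come from the RGD1 data set, which assigned the saddle point to this reaction with a trained classifier and reports no path followed from it at a DFT level. Ours are the bond orders (Wiberg, IAO basis) and the IAO charges, at B3LYP-D3(BJ)/def2-SVP on the set's geometries.

How long is the forming bond at the saddle point? The optimised structure has a C4-N1 distance of 2.03 Å at the transition state. For this contact, the forecast of 1.95 Å for C4-N1 came out 0.08 Å too short, which counts as a hit.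

And the breaking bond? The same structure shows a C7-C4 distance of 2.24 Å. The forecast of 2.05 Å for C7-C4 came out 0.19 Å too short.

How far has each bond come? The bond orders show C4-N1 with a bond order of 0.33 and C7-C4 with a bond order of 0.31. Counted as shares, C4-N1 has made 36% of its change in bond order, and C7-C4 has made 67% of its change in bond order. The two bonds that only change their order appear as C7-N1 with a bond order of 1.37 and N1-O2 with a bond order of 1.45.

Where does that place the saddle point? Over both bonds, the two forming and breaking bonds have made 52% of their change in bond order on average. As to position, the blind forecast that the transition state would be central holds: the saddle point is central.

What separates the two sides in energy? The calculation gives a reaction energy of -9.9 kcal/mol. The way back meets a reverse barrier above the product that comes to 50.8 kcal/mol.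

How high is the forward climb? The data set's energies yield a barrier above the reactant that comes to 40.9 kcal/mol. On this height, the blind forecast of 48.0 kcal/mol for the barrier came out 7.1 kcal/mol too high.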